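Which bonds change, and how high is the barrier, in the step `Cc1ccc([SiH2:2][CH2:6][C:7]#[N:4])cc1>>Cc1ccc([SiH2:2][N:4]=[C:7]=[CH2:6])cc1`?

Si2 bears two hydrogens, a benzene ring carrying a methyl group, and the methylene carbon C6. C6 is joined to C7, the carbon of the cyano group, and N4 is the nitrogen of that group. In the drawn product Si2 sits on N4, and C7 links N4 to a terminal methylene group at C6. Si2-N4 forms and Si2-C6 breaks. C6-C7 rises to a double bond, and C7-N4 goes from a triple bond to a double bond.

As drawn, from left to right, this step is a 1,3 shift of silicon from carbon to nitrogen in alpha-silyl nitriles.

The forecaster reasoned that silicon would readily become hypervalent. It pictured Si2 bridging C6 and N4 in a pentacoordinate-like arrangement. The forecaster expected carbanion-like character at C6 to spread over the cyano group onto N4 as Si2-C6 loosened. That nitrogen would then be the atom for silicon to attack. The forecaster concluded that this cooperative flow would ease the barrier. The forecaster expected a step close to thermoneutral, and it concluded that the transition state would be central. The forecaster reasoned that strong coupling through the cyano pi system would give a single stage with no intermediate plateau. The forecaster expected Si2-N4 to begin forming while Si2-C6 was still largely intact, and it concluded that Si2-N4 would change before Si2-C6.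

As a convention, unless something else is named, an energy here is an electronic energy at B3LYP-D3(BJ)/def2-SVP in the gas phase and a barrier is counted from the minimum at the reactant end of the path. In the same way, the bond orders are of Wiberg's kind, in the IAO basis and the charges are IAO charges.

The bonds to watch are Si2-N4 and Si2-C6: the point at 2% of the stretch of the path in which the bonds change has an electronic energy at B3LYP-D3(BJ)/def2-SVP in the gas phase of 21.5 kcal/mol above the minimum at the reactant end of the path, with 2.85 Å for Si2-N4 (bond order 0.04), 1.95 Å for Si2-C6 (0.75).

Where does the transition state lie on the way of Si2 from C6 to N4? 38% of the stretch of the path in which the bonds change lies before the transition state. At that saddle point, Si2-C6 is further along than Si2-N4 at the transition state. The blind forecast that the transition state would be central holds: at the transition state the two forming and breaking bonds stand, on average, at 49% of their change in bond order; under 40% counts as early and over 60% as late, so it is central; the per cent of the stretch measures something else, the place on the way.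

Do Si2-C6 and Si2-N4 change in one go or in turn? Si2-C6 has made half of its change by 29% of the stretch of the path in which the bonds change, and Si2-N4 has made half of its change by 49% of that stretch. The blind forecast that Si2-N4 would change before Si2-C6 along the path has the numbers leaning against it: they put Si2-C6 ahead, though not by enough on every measure for a firm call.

How many stages does the move of Si2 take? The forecast that the path would run in one stage holds: the path runs in one stage.

How high is the barrier for moving Si2 from C6 to N4? The calculation gives a barrier that comes to 50.6 kcal/mol in electronic energy above the minimum at the reactant end of the path at ωB97M-V/def2-TZVP//B3LYP-D3(BJ)/def2-SVP in the gas phase. The path itself has a barrier that comes to 53.5 kcal/mol in electronic energy above the minimum at the reactant end of the path at B3LYP-D3(BJ)/def2-SVP in the gas phase. The blind forecast of 32.0 kcal/mol for the barrier in electronic energy above the minimum at the reactant end of the path at B3LYP-D3(BJ)/def2-SVP in the gas phase came out 21.5 kcal/mol too low.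

Back at Si2, look again at Si2-N4 and Si2-C6: the point at 76% of the stretch of the path in which the bonds change has an electronic energy at B3LYP-D3(BJ)/def2-SVP in the gas phase of 26.0 kcal/mol above the minimum at the reactant end of the path, with 1.84 Å for Si2-N4 (bond order 0.69), 3.03 Å for Si2-C6 (0.04).

The path goes on beyond the point at 76% of that stretch: the energy there is still 18.0 kcal/mol above the minimum at the product end of the path. The step has an 8.0 kcal/mol reaction energy in electronic energy between the minima at the two ends of the path at B3LYP-D3(BJ)/def2-SVP in the gas phase. At this level the step is more uphill than the nearly thermoneutral one that the forecaster expected.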